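Which groups sit on the reacting atoms? In the ketene `O=[C:7]=[CH:9]Br`, C9 carries a bromine and a hydrogen, and C7 carries the ketene oxygen. In the aldehyde `[O:2]=[CH:8]CC(F)F`, C8 carries a hydrogen and a methylene group that leads on to a difluoromethyl end, and O2 is the carbonyl oxygen. The new bonds are C9-C8 and C7-O2, while C9-C7 drops to a single bond and C8-O2 drops to a single bond. The product `O=C1O[C@@H](CC(F)F)[C@H]1Br` has a four-membered lactone ring.

How high should the climb be, and how much energy should the reaction release? The forecaster reasoned that no Lewis acid would activate the carbonyl. It expected considerable charge separation at the transition state. The forecaster concluded that both features would push the barrier up. For the reaction energy, the forecaster reasoned that two pi bonds would give way to two sigma bonds. It expected the four-membered ring to offset part of that gain. The forecaster thought that the bromine and the chain on adjacent ring atoms would trim it further.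

How high is the saddle point? What follows is electronic energy at ωB97M-V/def2-TZVP on geometries from B3LYP-D3(BJ)/def2-SVP in the gas phase wherever nothing else is named, with each barrier counted from the separated molecules. The calculation finds a barrier of 18.5 kcal/mol in electronic energy above the separated molecules at ωB97M-V/def2-TZVP//B3LYP-D3(BJ)/def2-SVP in the gas phase. The blind forecast of 29.0 kcal/mol for the barrier in electronic energy above the separated molecules at ωB97M-V/def2-TZVP//B3LYP-D3(BJ)/def2-SVP in the gas phase was 10.5 kcal/mol too high.

And where does the product lie? The two sides are separated by a -37.5 kcal/mol reaction energy in electronic energy between the separate, relaxed molecules of the two sides at ωB97M-V/def2-TZVP//B3LYP-D3(BJ)/def2-SVP in the gas phase. On the balance between them, the blind forecast of -20.0 kcal/mol for the reaction energy in electronic energy between the separate, relaxed molecules of the two sides at ωB97M-V/def2-TZVP//B3LYP-D3(BJ)/def2-SVP in the gas phase was 17.5 kcal/mol too high.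

What happens to the barrier in other kinds of energy? Zero-point energy comes first, with a barrier of 20.0 kcal/mol in electronic energy with zero-point energy above the separated molecules at ωB97M-V/def2-TZVP//B3LYP-D3(BJ)/def2-SVP in the gas phase. Next stands enthalpy, with a barrier of 19.4 kcal/mol in enthalpy above the separated molecules at ωB97M-V/def2-TZVP//B3LYP-D3(BJ)/def2-SVP in the gas phase. The free energy of activation is the difference in Gibbs free energy between the saddle point and the separated molecules, at a given temperature and standard state. The harmonic treatment gives a barrier of 32.8 kcal/mol in free energy (harmonic, 1 atm) above the separated molecules at ωB97M-V/def2-TZVP//B3LYP-D3(BJ)/def2-SVP in the gas phase. Another treatment of the low modes yields a barrier of 33.6 kcal/mol in free energy (low modes after Grimme, 1 atm) above the separated molecules at ωB97M-V/def2-TZVP//B3LYP-D3(BJ)/def2-SVP in the gas phase. The standard state is the last choice here, and it brings a barrier of 30.9 kcal/mol in free energy (harmonic, 1 M) above the separated molecules at ωB97M-V/def2-TZVP//B3LYP-D3(BJ)/def2-SVP in the gas phase. With both choices made, the calculation has a barrier of 31.7 kcal/mol in free energy (low modes after Grimme, 1 M) above the separated molecules at ωB97M-V/def2-TZVP//B3LYP-D3(BJ)/def2-SVP in the gas phase.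

What do other levels make of the same structures? Keeping the structures of the saddle point and of the minima on both sides as B3LYP-D3(BJ)/def2-SVP gave them, the barrier in electronic energy above the separated molecules in the gas phase is 14.2 kcal/mol at B3LYP-D3(BJ)/def2-SVP, 12.5 kcal/mol at PBE0-D3(BJ)/def2-SVP, 14.1 kcal/mol at PBE0-D3(BJ)/def2-TZVP, 20.6 kcal/mol at ωB97X-D/def2-TZVP and 18.5 kcal/mol at ωB97M-V/def2-TZVP. Taken one at a time, set against B3LYP-D3(BJ)/def2-SVP, PBE0-D3(BJ)/def2-SVP//B3LYP-D3(BJ)/def2-SVP lowers the barrier, counted from the separated molecules, by 1.7 kcal/mol, both in electronic energy in the gas phase. Next in the row, set against B3LYP-D3(BJ)/def2-SVP, PBE0-D3(BJ)/def2-TZVP//B3LYP-D3(BJ)/def2-SVP moves the barrier, counted from the separated molecules, by 0.2 kcal/mol, which counts as about the same, both in electronic energy in the gas phase. For the remaining comparison, set against B3LYP-D3(BJ)/def2-SVP, ωB97X-D/def2-TZVP//B3LYP-D3(BJ)/def2-SVP raises the barrier, counted from the separated molecules, by 6.4 kcal/mol, both in electronic energy in the gas phase.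

What does a continuum around the molecules do to the climb? Going from the gas phase to a conductor-like polarizable continuum model of acetonitrile at B3LYP-D3(BJ)/def2-SVP, in electronic energy, raises the barrier, counted from the separated molecules, by 1.8 kcal/mol, and going from the gas phase to the SMD (solvation model based on density) continuum model of acetonitrile at B3LYP-D3(BJ)/def2-SVP, in electronic energy, moves the barrier, counted from the separated molecules, by 0.8 kcal/mol, which counts as about the same. With the second solvent, going from the gas phase to a conductor-like polarizable continuum model of toluene at B3LYP-D3(BJ)/def2-SVP, in electronic energy, moves the barrier, counted from the separated molecules, by 1.0 kcal/mol, which counts as about the same, and going from the gas phase to the SMD (solvation model based on density) continuum model of toluene at B3LYP-D3(BJ)/def2-SVP, in electronic energy, moves the barrier, counted from the separated molecules, by 0.5 kcal/mol, which counts as about the same.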